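`C[BH-:7](C)[N+:5](c1cccc(Cl)c1)=[CH2:8]>>C[B:7](C)[N:5](c1cccc(Cl)c1)[CH3:8]`

`C[BH-:7](C)[N+:5](c1ccccc1F)=[CH2:8]>>C[B:7](C)[N:5](c1ccccc1F)[CH3:8]`

The pair shown is made of two reactions of a single class: each time, from left to right as drawn, a hydride shift from boron to carbon in the Lewis adduct of a borane and an imine.

Single change between the two: the aryl group on N5, a 3-chlorophenyl ring in the 3-chlorophenyl member, a 2-fluorophenyl ring in the 2-fluorophenyl member. Left-hand side, each member: one molecule, with B7 carrying two methyl groups, H7 and N5, and a formal negative charge. N5 carries the aryl ring, a formal positive charge and a double bond to C8, a methylene end. Right-hand side, each member: one neutral molecule, with B7 holding its two methyl groups and N5 and no hydrogen, and C8 now a methyl group on N5. Bond changes, the same for both members: H7-C8 is new on the right, B7-H7 is gone, and C8-N5 drops to a single bond. Where the group sits: on both sides the ring is attached directly to N5, an atom whose bonds change. The halogen is further off. In the 2-fluorophenyl member, fluorine stands on the ring carbon next to the one bonded to N5. In the 3-chlorophenyl member, chlorine has one ring carbon between it and that carbon.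

Lower means further towards the negative; at 1.0 kcal/mol or less apart, two reaction energies are too close to call; reactants and products keep their gas-phase structures, and the solvent model is applied to these in a single-point calculation; the reaction energies compared are electronic ones, from the single level B3LYP-D3(BJ)/def2-SVP; one definition serves both members: right-hand side less left-hand side, taken between the reactant and the product, each at its lowest located minimum.

The reaction energies in the gas phase are -37.9 kcal/mol (the 3-chlorophenyl member) and -39.1 kcal/mol (the 2-fluorophenyl member): a difference of 1.2 kcal/mol, and the 2-fluorophenyl member lies lower.

The 3-chlorophenyl member's reaction energy in a conductor-like polarizable continuum model of toluene amounts to -35.6 kcal/mol, the 2-fluorophenyl member's to -37.0 kcal/mol; the two differ by 1.4 kcal/mol, with the 2-fluorophenyl member the lower.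

Run the 2-fluorophenyl member's reaction forwards and the 3-chlorophenyl member's backwards, on paper: the energy of that exchange is the 2-fluorophenyl member's reaction energy less the 3-chlorophenyl member's.

As the medium changes, the 3-chlorophenyl member's reaction energy shifts by +2.3 kcal/mol, the 2-fluorophenyl member's by +2.1 kcal/mol: the difference goes from -1.2 kcal/mol to -1.4 kcal/mol, a change of 0.2 kcal/mol.

In this class, where 130 pairs of 95 reactions are counted, the median shift of a reaction energy is 3.2 kcal/mol in size, the median change of a difference 0.3 kcal/mol; eight in ten differences change by 0.5 kcal/mol or less; ranking is possible in the gas phase for 86 pairs: in the conductor-like model of toluene the ranking comes out the same in 78, opposite in none, too close to call in 8; this pair is one of the pairs counted for the class.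

For a pair of the class that was not counted, the difference in the gas phase serves as the estimate in the conductor-like model of toluene, to within 0.5 kcal/mol eight times out of ten; of the 86 ranked pairs the ranking survives in 78; a difference changes by 0.3 kcal/mol in the median, a reaction energy on its own shifts by 3.2 kcal/mol: at least twice as much; agreement between the two settings is counted; the accuracy of the continuum model is a separate matter.

The rule, applied to this pair, misses by 0.2 kcal/mol, within the 0.5 kcal/mol allowed; the 2-fluorophenyl member stays the lower member, in the gas phase and in the conductor-like model of toluene.

How often such an estimate holds was counted on some computed cases of the class; for further cases it may hold less often.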